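`COC(=O)CC[N:8](C)C.C[CH2:2][Cl:7]`

N8 carries two methyl groups and a chain. Two methylene carbons separate N8 from the ester group at the end of that chain. C2 is a methylene carbon with a methyl group and Cl7 on it. Drawn out, the step is `COC(=O)CC[N:8](C)C.C[CH2:2][Cl:7]>>COC(=O)CC[N+:8](C)(C)[CH2:2]C.[Cl-:7]`. The step drawn here, read from left to right, is a Menshutkin reaction (an amine with an alkyl halide). I read the changes off the two sides. N8-C2 forms. C2-Cl7 breaks. N8 has three carbon neighbours on the left and no charge. On the right it has four carbon neighbours and a formal positive charge. Cl7 ends up as chloride.

Now the expectations from the structures. The forecaster reasoned that a neutral pair would have to become a charged pair. The forecaster judged the ester group too remote to weaken N8 much. It thought that chloride would leave only moderately well. The forecaster guessed a figure for the barrier above the complex from these points. The forecaster reasoned that the polar medium would help pull Cl7 away. It reasoned that N8 would make a strong bond only once inversion was well underway. The forecaster expected C2-Cl7 to change before N8-C2. The forecaster expected a late transition state. The forecaster also expected the path to run in one stage through a single saddle point.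

I walk the path now, from the reactant end. I fix the terms at this point. Barriers are counted from the complex of the two partners; unless something else is named they are given in electronic energy, in a conductor-like polarizable continuum model of acetonitrile, at B3LYP-D3(BJ)/ma-def2-SVP (with p functions on hydrogen); the geometries were optimised in that medium too. Bond orders are Wiberg bond orders in the IAO basis.

I look at C2 and its two neighbours, N8 and Cl7. 24% into the stretch of the path in which the bonds change, the electronic energy at B3LYP-D3(BJ)/ma-def2-SVP (with p functions on hydrogen) in a conductor-like polarizable continuum model of acetonitrile stands at 9.2 kcal/mol above the complex of the two partners; N8-C2 is 2.47 Å long (bond order 0.14), C2-Cl7 is 2.17 Å long (0.66).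

Where does the transition state lie? The transition state lies at 39% of the stretch of the path in which the bonds change. Concerning the position of that saddle point, the blind forecast that the transition state would be late does not hold: judged by how far the bond changes have come at the transition state, 39% on average (under 40% early, over 60% late), the transition state is early; the per cent of the stretch says where it lies on the way, which is another measure.

How high is the climb? The computed answer is a barrier of 17.5 kcal/mol in electronic energy above the complex of the two partners at ωB97M-V/def2-TZVP//B3LYP-D3(BJ)/ma-def2-SVP (with p functions on hydrogen) in a conductor-like polarizable continuum model of acetonitrile. The path itself has a barrier of 10.9 kcal/mol in electronic energy above the complex of the two partners at B3LYP-D3(BJ)/ma-def2-SVP (with p functions on hydrogen) in a conductor-like polarizable continuum model of acetonitrile. The blind forecast of 25.0 kcal/mol for the barrier in electronic energy above the complex of the two partners at B3LYP-D3(BJ)/ma-def2-SVP (with p functions on hydrogen) in a conductor-like polarizable continuum model of acetonitrile lies 14.1 kcal/mol over the calculated value.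

Now the two labelled bonds, taken as a pair. The blind forecast that C2-Cl7 would change before N8-C2 along the path has the numbers leaning for it: the bond orders put C2-Cl7 ahead, though the lead is not wide enough on every measure for a firm call. As for the shape of the path, the forecast that the path would run in one stage holds: the path runs in one stage.

I go past the saddle point and return to C2, N8 and Cl7. 75% into the stretch of the path in which the bonds change, the electronic energy at B3LYP-D3(BJ)/ma-def2-SVP (with p functions on hydrogen) in a conductor-like polarizable continuum model of acetonitrile stands at 0.9 kcal/mol above the complex of the two partners; N8-C2 is 1.92 Å long (bond order 0.66), C2-Cl7 is 2.68 Å long (0.12). The point at 75% of that stretch is not the path's end: its energy stands 27.1 kcal/mol above the minimum at the product end of the path. The step has a reaction energy in electronic energy between the minima at the two ends of the path at B3LYP-D3(BJ)/ma-def2-SVP (with p functions on hydrogen) in a conductor-like polarizable continuum model of acetonitrile that comes to -26.2 kcal/mol.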